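Let us begin with what the forecaster had in front of it: the structures, the bonds that change, the level and the medium. It had no calculated number of any kind. We put the step on the board as drawn: `c1(OC)[c:6](O)[cH:1][c:5]([C@@H]([C@@H](C)[C@@]23O[C@@H]2C(C(=CC3=O)OC)=O)O)cc1.[CH3:8]>>O(C)C1=[C:6]([C@H:1]([CH3:8])[C:5](C=C1)[C@H](O)[C@@H](C)[C@]12O[C@@H]2C(=O)C(=CC1=O)OC)O`

As drawn, the step is an addition of a small carbon radical to a ring carbon of a six-membered aromatic ring.

Look at the ring. C1 carries a hydrogen and sits between C5, which holds the side chain, and C6, which holds the hydroxyl group. The methyl radical brings C8 to C1. In the drawn product C1-C8 forms, and C5-C1 and C6-C1 drop to single bonds.

Now we follow the reasoning made from those drawings alone. The forecaster reasoned that the cost of the step would come from giving up aromatic stabilisation. It argued that the new carbon-carbon bond would more than repay that cost. The methyl radical should be nearly neutral in polarity, so polar effects from the ring should be small. What should matter is where the unpaired electron goes. The forecaster expected spin to spread over C5, C6 and the para ring carbon. It thought the side chain on C5 would give a small stabilisation, and it thought the hydroxyl lone pair on C6 would help as well. The forecaster concluded that C1 should be among the better positions on this ring. It expected a barrier slightly below that of plain benzene. The forecaster reasoned that the transition state should be early, and it expected the forming bond to stay long for that reason.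

One convention comes next: the measure is gas-phase electronic energy, from the separated molecules. A neural network potential named OrbMol v2 provided both geometries and energies.

The balance of the whole step is a -17.2 kcal/mol reaction energy between the isolated, relaxed molecules of both sides. The climb to the transition state is a barrier that comes to 7.0 kcal/mol. The blind guess of 7.5 kcal/mol for the barrier lies 0.5 kcal/mol over the calculated value. The path began from one initial conformer.

Now we turn to the geometry, taking the ring bonds at C1 in turn. For the one toward the side chain we write down C5-C1 at 1.39 Å at the path's reactant end, C5-C1 at 1.42 Å in the transition state and C5-C1 at 1.51 Å at the product end. For the one toward the hydroxyl carbon we write down C6-C1 at 1.38 Å at the path's start, C6-C1 at 1.40 Å at the transition state and C6-C1 at 1.49 Å in the path's last minimum.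

That leaves the new bond. The calculation finds C1-C8 at 1.55 Å at the path's end, and beside it we put C1-C8 at 2.19 Å at the saddle. The guess of 2.30 Å for C1-C8 is 0.11 Å longer than the calculated value. The potential imitates ωB97M-V with def2-TZVPD. One shift fitted to DFT on steps of this kind raised the energy of the separated reactants by four tenths of a kcal/mol.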